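Which bonds have to change in `C[C:9]1=[CH:4][C:1](=O)[C@:8]1(C)CC#N>>C/[C:9]([CH:4]=[C:1]=O)=[C:8](/C)CC#N`? C1-C8 breaks. C1-C4 rises to a double bond. C9-C8 rises to a double bond. C4-C9 drops to a single bond. That makes four bonds to follow. One of them is broken, and no bond is made between atoms that were apart: the other three already exist in the reactant and trade single for double character or the reverse.

Where do these bonds sit in the reactant? Four carbons form a ring, joined in the order C1, C4, C9, C8 and back to C1, and the drawn molecule is a cyclobutenone. C1 is the carbonyl carbon. C4 bears the one ring hydrogen and is double-bonded to C9. C9 bears a methyl group. C8 is the saturated ring carbon: it bears a methyl group and a cyanomethyl group, and it is the one stereocentre drawn. The bond to be broken therefore joins the carbonyl carbon to that saturated carbon.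

What stands at the other end? The ring is gone, and an open chain runs from the oxygen through C1 and C4 and C9 to C8. C1 carries double bonds to both the oxygen and C4, which is the ketene unit. C4 keeps its hydrogen and is singly bonded to C9. C9 and C8 share a double bond, and each holds on to its methyl group. C8 also keeps the cyanomethyl group. C8 has three neighbours in the product, so the stereocentre of the reactant is gone.

What stays as drawn? The carbon-oxygen double bond, the cyano group, the methylene group that carries it and both methyl groups appear on both sides. The drawn reaction is a ring opening that takes the cyclobutenone to a vinylketene.

No structure was relaxed in a solvent: each number there rests on single points at the gas-phase geometries and is set against the gas phase; energies are electronic, at B3LYP-D3(BJ)/def2-SVP, the barrier counted from the minimum at the reactant end of the path; 0.5 kcal/mol or less counts as about the same.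

The calculation gives the ring opening a barrier of 29.5 kcal/mol in the gas phase.

With the conductor-like model, acetonitrile raises the barrier by 1.2 kcal/mol; toluene raises it by 0.7 kcal/mol.

With SMD, acetonitrile raises the barrier by 1.4 kcal/mol; toluene raises it by 0.8 kcal/mol.

The conductor-like model and SMD lie within 0.5 kcal/mol of each other in the barrier, for each solvent.

The charges are IAO charges.

The labelled atoms are the four ring carbons of the drawn reactant, C1, C4, C8 and C9, and the bonds that change at them are C1-C8, C1-C4, C9-C8 and C4-C9.

At the transition state the labelled atoms bear 0.19 e more charge, signs aside, than at the reactant end of the path.

Take the 2,962 steps computed alike whose labelled atoms bear over 0.10 e more charge, signs aside, at the transition state: in every 100 of them acetonitrile in the conductor-like model lowers the barrier in 71, leaves it about the same in 20 and raises it in 9; this step is among the 9 with the higher barrier; in SMD acetonitrile raises this step's barrier.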